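`Cl[C:2]1=[CH:1][CH:8]=[CH:9]C1.COC(=O)[C:3](Cl)=[CH2:4]`

What does putting chlorine in place of fluorine on C3 do to this addition?

Begin with the drawings. The chloro member pairs `Cl[C:2]1=[CH:1][CH:8]=[CH:9]C1` with `[CH2:4]=[C:3](Cl)C(=O)OC`, and the fluoro member pairs the same ring with `[CH2:4]=[C:3](F)C(=O)OC`. The ring carries chlorine on C2, one end of its diene, and C9 is the other end. On the partner, C3 carries the halogen and the ester group, and C4 is a methylene end. Two bonds form, C2-C4 and C9-C3. As drawn, C1-C8 rises to a double bond, while C2-C1, C8-C9 and C4-C3 each drop to a single bond. The one change stands on C3, an atom that gains a bond.

The forecaster reasoned that both halogens would withdraw through the bond framework. It thought fluorine would donate more strongly into the alkene and raise its accepting orbital a little. The forecaster reasoned that the ester would accept charge better with a neighbour that pushed less density back onto C3. It reasoned that a carbon turning tetrahedral would suit fluorine somewhat, and that this would keep the difference small. The forecaster expected a slightly lower barrier for the chloro member, and it guessed a figure for the gap as well.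

What follows is electronic energy at ωB97M-V/def2-TZVP on geometries from B3LYP-D3(BJ)/def2-SVP in the gas phase wherever nothing else is named, with each barrier counted from the separated molecules. Taking the direction of the effect, the blind forecast that the chloro member would have the lower barrier holds: the barrier in electronic energy above the separated molecules at ωB97M-V/def2-TZVP//B3LYP-D3(BJ)/def2-SVP in the gas phase for the chloro member, 13.1 kcal/mol, is lower than that for the fluoro member, 14.7 kcal/mol. In the calculation, the barrier in electronic energy above the separated molecules at ωB97M-V/def2-TZVP//B3LYP-D3(BJ)/def2-SVP in the gas phase of the chloro member lies 1.6 kcal/mol below that of the fluoro member. The blind forecast of 1.2 kcal/mol for the gap by which the chloro member would lie below the other, both barriers taken in electronic energy above the separated molecules at ωB97M-V/def2-TZVP//B3LYP-D3(BJ)/def2-SVP in the gas phase, came out 0.4 kcal/mol too small, which counts as a hit.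

Now to the two transition states. By bond order is meant the Wiberg bond order in the IAO basis, at B3LYP-D3(BJ)/def2-SVP. The halogen stands on C3. The next bond to ask about is C9-C3, then C2-C4. The two members are about the same in the mean share of their change in bond order that the two forming bonds have made, the share of its change in bond order that C2-C4 has made and the share of its change in bond order that C9-C3 has made, all at the transition state. The transition state is early in both members. Within one structure, at the transition state of the chloro member, C2-C4 is further along than C9-C3.

How evenly do the two forming bonds change? The synchronicity at the transition state of the chloro member, 0.73, is smaller than that at the transition state of the fluoro member, 0.80.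

And where does the step end? The reaction energy in electronic energy between the separate, relaxed molecules of the two sides at ωB97M-V/def2-TZVP//B3LYP-D3(BJ)/def2-SVP in the gas phase for the fluoro member, -33.2 kcal/mol, and that for the chloro member, -33.6 kcal/mol, are about the same.

A final look goes to the level of the geometries, where the barrier in electronic energy above the separated molecules at B3LYP-D3(BJ)/def2-SVP in the gas phase for the chloro member, 6.8 kcal/mol, is lower than that for the fluoro member, 8.5 kcal/mol.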